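`C=C[N:6]=[N+:5]=[N-:3].c1coc([C:8]#[CH:1])c1`

Here are the bonds you have to make, N6-C8 and N3-C1, in the reaction as drawn: `C=C[N:6]=[N+:5]=[N-:3].c1coc([C:8]#[CH:1])c1>>C=C[n:6]1[n:5][n:3][cH:1][c:8]1-c1ccco1`. Nothing is drawn as breaking outright: N5-N3 and C8-C1 both remain in the ring of the product. Count the atoms of that ring and you reach five, three nitrogens and two carbons. As drawn, from left to right, this step is a 1,3-dipolar cycloaddition of an azide to an alkyne. Partner A is `C=C[N:6]=[N+:5]=[N-:3]`, which bears N3, N5 and N6, and partner B is `[CH:1]#[C:8]c1ccco1`, which bears C1 and C8.

Now look at what sits on the reacting atoms. N6 carries the vinyl group, C8 carries the furan ring, and C1 carries a hydrogen. So the vinyl group and the furan ring end up on neighbouring atoms of the new ring. That leaves you with open questions. Which orbital pairing of the two partners stands closer? How long are the new bonds at the saddle point, and how many stages does the path take? How high is the climb, and where does it end?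

Start with the orbitals: the gap from the HOMO of partner A to the LUMO of partner B at B3LYP-D3(BJ)/def2-SVP, 5.8 eV, is larger than the gap from the HOMO of partner B to the LUMO of partner A at B3LYP-D3(BJ)/def2-SVP, 5.1 eV. Now the geometry. The saddle point shows lengths of 2.26 Å for N6-C8 and 2.09 Å for N3-C1 at the transition state. What kind of bonds are these at that stage? By bond order is meant the Wiberg bond order in the IAO basis, by charge the IAO charge, at B3LYP-D3(BJ)/def2-SVP. On that measure, the bond order of N3-C1 at the transition state, 0.33, is larger than that of N6-C8, 0.24. Which of the two has come further? Set against the whole change, at the transition state, N3-C1 and N6-C8 are about equally far along, with a synchronicity of 0.90 at the transition state. And where on the path do you stand? The two forming bonds have made 22% of their change in bond order on average at the transition state, and the saddle point is early. How many stages, then? Along the path the bonds change in one stage.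

So how high is the climb? What follows is electronic energy with zero-point energy at B3LYP-D3(BJ)/def2-TZVP on geometries from B3LYP-D3(BJ)/def2-SVP in the gas phase, with each barrier counted from the separated molecules, wherever nothing else is named. For this step the calculation gives a barrier that comes to 17.6 kcal/mol in electronic energy with zero-point energy above the separated molecules at B3LYP-D3(BJ)/def2-TZVP//B3LYP-D3(BJ)/def2-SVP in the gas phase. And the end of the step? The computed path closes with a reaction energy of -58.9 kcal/mol in electronic energy with zero-point energy between the separate, relaxed molecules of the two sides at B3LYP-D3(BJ)/def2-TZVP//B3LYP-D3(BJ)/def2-SVP in the gas phase.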